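Which groups sit on or next to the reacting atoms? The step as drawn is `C/[N+:5]([O-:9])=[CH:6]/c1ccc(Cl)cc1.FC(F)(F)[C:2]#[CH:4]>>C[N:5]1[O:9][C:2](C(F)(F)F)=[CH:4][C@@H:6]1c1ccc(Cl)cc1`.

As drawn, from left to right, this step is a 1,3-dipolar cycloaddition of a nitrone to an alkyne.

What stands at the reacting end of the nitrone? Its carbon, C6, bears a para-chlorophenyl group and one hydrogen. N5, next to C6, bears a methyl group and a formal positive charge. O9, on N5, carries a formal negative charge. The three atoms C6, N5 and O9 make up the chain that reacts.

What stands at the two ends of the alkyne? C4 bears a hydrogen. C2, at the other end of the triple bond, bears the trifluoromethyl group.

Which atoms are joined on the product side? Two bonds form. C6-C4 links the nitrone carbon that bears the para-chlorophenyl group to the alkyne carbon that bears the hydrogen. O9-C2 links the nitrone oxygen to the alkyne carbon that bears the trifluoromethyl group.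

What is gone from the reactant side? The drawing shows no pair of bonded atoms coming apart. C6-N5 drops to a single bond, and C4-C2, triple in the alkyne, is drawn double in the product.

What is the product? It is one molecule with a ring of five atoms, in the order N5, O9, C2, C4, C6. The drawing gives it no formal charges. C6 is a stereocentre there, drawn as one configuration.

The geometries, the harmonic frequencies and the energies all come from one level, B3LYP-D3(BJ)/def2-SVP in the gas phase; throughout this class two molecules become one; a reaction energy here is the product side's energy less the reactant side's, taken between the separate, relaxed molecules of the two sides. The correction of this step is +3.3 kcal/mol: its reaction energy is -47.4 kcal/mol in electronic energy and -44.1 kcal/mol with zero-point energy. The correction is a change in zero-point energy, the energy that every vibration keeps even at absolute zero: two molecules end as one, so free motion has turned into further vibrations, and the product side holds more zero-point energy. Whatever the class, over 22,029 computed steps in which two molecules become one, the largest with 28 non-hydrogen atoms, the correction has a median of +4.5 kcal/mol, and four in five lie between +3.4 kcal/mol and +5.6 kcal/mol; without a class to go by, the estimate is the electronic reaction energy plus 4.5 kcal/mol, give or take 1.1 kcal/mol. That count is mostly of cycloadditions, though, and a whole class of any kind can lie outside its margin. In this class by itself 424 steps are counted: a median correction of +3.9 kcal/mol, with four in five from +3.3 kcal/mol to +4.3 kcal/mol; this step's own correction lies at the lower end of that range. For a further step of the class: add 3.9 kcal/mol to its electronic reaction energy to obtain the one with zero-point energy; margin 0.6 kcal/mol, as far as that range reaches from the median; the two margins come from how far the corrections scatter; the error of the level itself is in neither. Here the rule by the count of molecules yields -42.9 kcal/mol and the calculation -44.1 kcal/mol: a gap of 1.2 kcal/mol, outside that rule's margin of 1.1 kcal/mol. Worked with the class's median, -47.4 kcal/mol plus 3.9 kcal/mol comes to -43.5 kcal/mol, 0.6 kcal/mol from the computed -44.1 kcal/mol, inside the class's margin of 0.6 kcal/mol; here the class's rule comes nearer.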